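Two bonds have to be made in `C[N-:2][N+:4]#[C:1]c1ccccc1.CS[C:8]#[CH:5]>>CS[c:8]1[c:1](-c2ccccc2)[n:4][n:2](C)[cH:5]1`: C1-C8 forms and N2-C5 forms, and these new bonds join the two ends of one molecule to the two carbons of the other. The first molecule is an open chain of three reacting atoms, C1, N4 and N2, drawn with a triple bond between C1 and N4, a formal positive charge on N4 and a formal negative charge on N2. A phenyl group sits on C1 and a methyl group on N2, while N4 carries no substituent. The second molecule is an alkyne whose triple bond joins C8 and C5. C8 carries a sulfur atom with a methyl group on it, and C5 carries a hydrogen atom. C1-N4 drops to a double bond, and C8-C5 drops to a double bond. The product contains a new ring of five atoms, a pyrazole. In that ring C1 bears the phenyl group, C8 the sulfur, C5 the hydrogen and N2 the methyl group, and N4 bears no group.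

Of this reaction's class 31 reactions are computed by us and summarised on a card (the numbers of one class's reactions, counted together); each is, as drawn, a 1,3-dipolar cycloaddition of a nitrile imine to an alkyne; these reactions all pair a nitrile imine with a terminal alkyne; where a reaction has more than one path, the card counts the one that bonds the substituted carbon of the alkyne to the carbon end of the dipole. At ωB97M-V/def2-TZVP//B3LYP-D3(BJ)/def2-SVP in the gas phase, all energies are electronic; a barrier counts from the complex of the two partners. With 12.0 kcal/mol as their median, eight of ten of the card's barriers fall between 9.3 kcal/mol and 14.0 kcal/mol. For a member left out, the estimate by the others' median lies 1.7 kcal/mol from its calculated barrier on the mean; it comes within two kcal/mol for 65% of the members. Made without this reaction, the estimate is 12.0 kcal/mol. This reaction's barrier from the calculation itself is 9.6 kcal/mol. Among the card's barriers this one lies inside the span that holds eight of ten. At 2.4 kcal/mol too high, the estimate's miss is larger than the card's mean error of 1.7 kcal/mol. At the saddle point, C1-C8: between 2.32 Å and 2.47 Å in eight of ten of the card's reactions, 2.37 Å by the card's estimate, 2.48 Å in the calculation; N2-C5: between 2.27 Å and 2.48 Å in eight of ten of the card's reactions, 2.39 Å by the card's estimate, 2.28 Å in the calculation.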